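`C[C:3]1=[C:8](C#N)[C@H:9]2[CH2:1][CH2:10][C@@H:2]1[C:5](C#N)=[CH:4]2`

A cyano group on C8, a second cyano group on C5 and a methyl group on C3 stand next to the reacting atoms in the reaction `C[C:3]1=[C:8](C#N)[C@H:9]2[CH2:1][CH2:10][C@@H:2]1[C:5](C#N)=[CH:4]2>>C[c:3]1[cH:2][c:5](C#N)[cH:4][cH:9][c:8]1C#N.[CH2:10]=[CH2:1]`. The step drawn here, read from left to right, is a retro-Diels-Alder loss of an alkene from a bicyclooctadiene to an arene. The reactant is a bicycle whose two bridgehead carbons, C2 and C9, each bear one hydrogen and are joined by three two-carbon bridges: the double bond between C3 and C8, the double bond between C4 and C5, and the saturated pair of methylene carbons C1 and C10. C2 has C3 and C5 as its neighbours in the unsaturated ring; C9 has C8 and C4, and C4 bears a hydrogen. Two bonds break, C9-C1 and C2-C10, one at each bridgehead. C10-C1 rises to a double bond, and these two carbons make up ethene. The six-membered ring of C2, C3, C8, C9, C4 and C5 becomes the arene ring: C9-C4, C9-C8, C5-C2 and C2-C3, single in the reactant, gain double-bond character, and C3-C8 and C4-C5, double in the reactant, are drawn as aromatic ring bonds in the arene. The barriers told here are electronic energies, all at B3LYP-D3(BJ)/def2-SVP; the structures are the gas-phase ones throughout, and a solvent model is laid on them in single-point calculations; every barrier is taken from the reactant at its lowest located minimum. For this step the calculation gives a barrier of 31.7 kcal/mol in the gas phase and of 31.6 kcal/mol in a conductor-like polarizable continuum model of acetonitrile; the shift with the change of medium is -0.1 kcal/mol. Looking at all 158 counted steps of this class, the shift of the barrier has -0.7 kcal/mol as its median and -1.2 kcal/mol to -0.1 kcal/mol as the span of eight in ten; this step, itself counted, lies at the upper edge of that span. Should a further step of the class come up, the class's rule gives that step's barrier in the conductor-like model of acetonitrile as the one in the gas phase less 0.7 kcal/mol, the margin being 0.6 kcal/mol, the farthest that the span runs from its median; such a margin leaves the continuum model's own error aside; more than half of the median shift is margin here (0.6 kcal/mol of 0.7 kcal/mol): the direction carries to a further step, the size much less so. With this step's own numbers the rule reads 31.7 kcal/mol less 0.7 kcal/mol, or 31.0 kcal/mol; computed in the conductor-like model of acetonitrile, the barrier is 31.6 kcal/mol; the two lie 0.6 kcal/mol apart, inside the margin; the barrier in the gas phase, left as it is, lies 0.1 kcal/mol from the value computed in the conductor-like model of acetonitrile: nearer than the rule's estimate.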